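On seeing the structures, the forecaster thought of an insertion: an alkene with no substituents would have to enter a ring bond of a four-membered oxygen heterocycle. The drawn structures fix the bookkeeping. Partner A is `[H]/N=C1\C[O:8]\[C:3]1=N\[H]`, which bears C3 and O8, and partner B is `[CH2:2]=[CH2:6]`, which bears C2 and C6. In the ring of four atoms drawn for partner A, O8 is bonded to C3, and C3 carries an exocyclic imine group, as does the ring carbon next to it. C3-O8 breaks, C2-C3 forms and C6-O8 forms, so the product `[H]/N=C1/CCOC/C1=N\[H]` contains a ring of six atoms.

The forecaster reasoned that C3 could carry some positive or radical character once its bond to O8 loosened, and that the neighbouring imine group would spread this further. It reasoned that oxygen should tolerate the negative charge left to it. The carbon-oxygen bond of the ring was therefore expected to stretch a great deal before the alkene carbons could engage. The new carbon-oxygen bond was expected to stand at about the same length as the breaking one. For the barrier, the forecaster argued that opening the small ring should help somewhat, but that an alkene without polarization would bring no help of its own. A costly step was expected, beyond reach at mild temperature. With bond breaking pictured as advanced and bond making as partial, the forecaster judged that the transition state should be central on balance.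

The geometry comes first. At the saddle point the reacting atoms form a ring of four atoms, and the optimised structure has C3-O8 at 1.78 Å at the transition state, against C3-O8 at 1.38 Å at the reactant end of the path. For this breaking bond, the blind forecast of 2.05 Å for C3-O8 at the transition state is 0.27 Å longer than the calculated value. The contact of the alkene with oxygen is found as C6-O8 at 2.02 Å, on its way to C6-O8 at 1.42 Å at the product end of the path. The blind forecast of 2.05 Å for C6-O8 at the transition state is 0.03 Å longer than the calculated value and counts as a hit. The carbon-carbon contact completes the set, with C2-C3 at 1.99 Å.

A word on definitions is needed for the bond orders: by bond order is meant the Wiberg bond order in the IAO basis, by charge the IAO charge, at B3LYP-D3(BJ)/def2-SVP. In these terms C3-O8 stands at 49% of its change in bond order at the transition state, while C2-C3 stands at 44% of its change in bond order and C6-O8 stands at 35% of its change in bond order. The alkene bond itself appears as C6-C2 with a bond order of 1.40. On average the three forming and breaking bonds stand at 43% of their change in bond order. On the place of the saddle point along the path, the blind forecast that the transition state would be central holds: this is a central transition state.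

For the energies a convention has to be fixed: the level is ωB97M-V/def2-TZVP//B3LYP-D3(BJ)/def2-SVP in the gas phase and the energies are given in electronic energy, unless something else is named; a barrier is counted from the complex of the two partners. A split of the climb into the contributions of the two molecules is available, and in it the 42.1 kcal/mol of electronic energy to distort partner A, the 7.3 kcal/mol of electronic energy to distort partner B and the electronic interaction energy of 5.6 kcal/mol between them add up to the barrier of 55.0 kcal/mol in electronic energy above the separated molecules at B3LYP-D3(BJ)/def2-SVP in the gas phase. The step as a whole has a reaction energy of -34.3 kcal/mol in electronic energy between the minima at the two ends of the path at ωB97M-V/def2-TZVP//B3LYP-D3(BJ)/def2-SVP in the gas phase. The calculation finds a barrier in electronic energy above the complex of the two partners at ωB97M-V/def2-TZVP//B3LYP-D3(BJ)/def2-SVP in the gas phase that comes to 65.0 kcal/mol. Regarding this height, the blind forecast of 42.0 kcal/mol for the barrier in electronic energy above the complex of the two partners at ωB97M-V/def2-TZVP//B3LYP-D3(BJ)/def2-SVP in the gas phase lies 23.0 kcal/mol under the calculated value.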